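`C[CH2:3][OH:5].FC(F)(F)[C:2](c1ccoc1)=[O:4]`

Let us begin at the board with what is drawn. C2 is the carbonyl carbon: it bears the trifluoromethyl group and a furan ring, and O4 is its oxygen. C3 sits in the alcohol: it bears a methyl group, H3 and O5, and O5 bears H5. Here is the reaction as we write it: `C[CH2:3][OH:5].FC(F)(F)[C:2](c1ccoc1)=[O:4]>>C[CH:3]=[O:5].FC(F)(F)[C@H:2](c1ccoc1)[OH:4]`. As drawn, from left to right, this step is an uncatalysed transfer of two hydrogens from an alcohol to a carbonyl group.

Reading the drawing, we see H3 move from C3 to C2 and H5 move from O5 to O4. So H3-C2 and H5-O4 form, while H3-C3 and O5-H5 break. On the drawing, C3-O5 rises to a double bond and C2-O4 drops to a single bond.

From these structures one would expect the trifluoromethyl group to matter most. The forecaster reasoned that this group would lower the barrier by making C2 accept hydride readily. It reasoned that moving a hydride between two carbons with no metal or acid should still be costly. The forecaster pictured H5 sliding toward O4 as the pair nears the transition state. That slide should make the transfer of H3 from C3 possible. The forecaster concluded that H5-O4 would change ahead of the other bonds. It concluded that the path would run in two stages. It judged that an overall exchange close to thermoneutral would leave the transition state central.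

Now we walk the path from the reactant end. Unless something else is named, an energy here is an electronic energy at B3LYP-D3(BJ)/def2-SVP in the gas phase and a barrier is counted from the complex of the two partners. The bond orders are of Wiberg's kind, in the IAO basis. The four bonds to watch are H3-C2, H5-O4, H3-C3 and O5-H5. 51% of the way along the stretch of the path in which the bonds change, the electronic energy at B3LYP-D3(BJ)/def2-SVP in the gas phase lies 30.5 kcal/mol above the complex of the two partners; H3-C2 measures 1.37 Å (bond order 0.41), H5-O4 measures 1.26 Å (0.36), H3-C3 measures 1.32 Å (0.50), O5-H5 measures 1.13 Å (0.51).

Where does the transition state lie? The transition state is reached at 53% of the stretch of the path in which the bonds change. How far have the four bonds come there? The blind forecast that the transition state would be central holds: at the transition state the four forming and breaking bonds stand, on average, at 50% of their change in bond order; under 40% counts as early and over 60% as late, so it is central; the per cent of the stretch measures something else, the place on the way. H3-C2, H5-O4, H3-C3 and O5-H5 are about equally far along at the transition state.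

Do the bonds change together or one after the other? The blind forecast that H5-O4 would change before O5-H5 along the path stays open: the calculation does not settle it. The forecast that the path would run in two stages does not hold: along the path the bonds change in one stage.

How high is the transition state? The calculation gives a barrier that comes to 34.6 kcal/mol in electronic energy above the complex of the two partners at ωB97M-V/def2-TZVP//B3LYP-D3(BJ)/def2-SVP in the gas phase. Beside it stands a barrier that comes to 30.7 kcal/mol in electronic energy above the complex of the two partners at B3LYP-D3(BJ)/def2-SVP in the gas phase. The blind forecast of 33.0 kcal/mol for the barrier in electronic energy above the complex of the two partners at B3LYP-D3(BJ)/def2-SVP in the gas phase lies 2.3 kcal/mol over the calculated value.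

Next we look at H3-C3 and O5-H5 once more. 94% of the way along the stretch of the path in which the bonds change, the electronic energy at B3LYP-D3(BJ)/def2-SVP in the gas phase lies 15.0 kcal/mol above the complex of the two partners; H3-C2 measures 1.11 Å (bond order 0.83), H5-O4 measures 0.98 Å (0.74), H3-C3 measures 1.74 Å (0.08), O5-H5 measures 1.60 Å (0.12). At 94% of that stretch the path is not yet at its end: the energy there lies 17.1 kcal/mol above the minimum at the product end of the path. The step as drawn has a reaction energy of -2.1 kcal/mol in electronic energy between the minima at the two ends of the path at B3LYP-D3(BJ)/def2-SVP in the gas phase.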